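Notes on this one, for later. What the forecaster could see: the two structures, the bonds that change, the level and the medium. What it could not see: any number from the calculation. The reaction as drawn: `CO/[CH:6]=[CH:4]/[CH:9]=[CH2:3].CN(C)C(=O)[C:2]#[CH:8]>>CO[C@H:6]1[CH:4]=[CH:9][CH2:3][CH:8]=[C:2]1C(=O)N(C)C`.

As drawn, from left to right, this step is a Diels-Alder reaction with an alkyne as the dienophile. Turning an acyl group about its bond to the alkyne carbon can give more than one saddle point, and only one of them is given here, so its barrier is not shown to be the lowest; a check of eight reactions of amide, aldehyde, trifluoromethyl ketone and diester alkynes (b3lyp-d3bj with def2-svp, up to five starts each) found two to four, the two lowest about the same in height on six, close on two.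

Partner A is `[CH2:3]=[CH:9]/[CH:4]=[CH:6]/OC`, which bears C3, C4, C6 and C9, and partner B is `[CH:8]#[C:2]C(=O)N(C)C`, which bears C2 and C8. Reading the drawing atom by atom: C6 carries the methoxy group and C3 is the methylene end of the four-carbon chain, with C4 and C9 between them. C2 carries the dimethylamide group, and C8 is the alkyne carbon that bears hydrogen. Two bonds form, C3-C8 and C6-C2, and they close a six-membered ring. In the same step C3-C9 and C4-C6 drop to a single bond, C9-C4 rises to a double bond, and C8-C2 goes from triple to double. The methoxy group stays on C6, which is a stereocentre in the product.

The forecaster reasoned that the methoxy group would act as a strong donor on partner A. That donor should raise the occupied frontier orbital and put its largest coefficient on C3, the terminus remote from the methoxy group. The forecaster reasoned that the amide carbonyl would act as a withdrawing group on the triple bond and lower the empty frontier orbital of partner B. That orbital should have its largest coefficient on C8, the carbon beta to the carbonyl. The forecaster concluded that C3 would pair with C8 in the main interaction and that C6-C2 would lag. C3-C8 should then be the shorter forming bond at the transition state, and C6-C2 should stay clearly longer.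

For the barrier the forecaster argued that the donor and the acceptor would narrow the frontier gap. The forecaster judged that an alkyne would be somewhat less reactive than an alkene with the same group and that an amide would be a weaker acceptor than an ester or an aldehyde. It expected the lowering to stay moderate for those reasons. The forecaster reasoned that the step would be strongly exothermic, with two new sigma bonds and a new ring, so the transition state should sit early with both forming bonds still long.

Now the calculation, geometry to begin with. The optimised structure has C3-C8 measuring 2.06 Å at the transition state, and the forecast of 2.10 Å for C3-C8 proved 0.04 Å too long, which counts as a hit. Same question for the bond between the two substituted ends: the computed saddle point has C6-C2 measuring 2.57 Å. The forecast of 2.45 Å for C6-C2 proved 0.12 Å too short, which counts as a hit. Side by side, C6-C2 at the transition state, 2.57 Å, is longer than C3-C8, 2.06 Å. Then the path ends with C3-C8 measuring 1.50 Å at the product end of the path and C6-C2 measuring 1.52 Å.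

A note on terms before going on: bond orders are Wiberg bond orders in the IAO basis and charges are IAO charges, at B3LYP-D3(BJ)/def2-SVP. The saddle point carries a C3-C8 bond order of 0.42 at the transition state and a C6-C2 bond order of 0.17. In the old skeleton of partner A it has a C3-C9 bond order of 1.47, a C9-C4 bond order of 1.34 and a C4-C6 bond order of 1.49. The alkyne unit stands at a C8-C2 bond order of 2.43. C3-C8 has covered 40% of the way to its product bond order, and C6-C2 has covered 17% of the way to its product bond order. On average the two forming bonds stand at 29% of their change in bond order. Placing the saddle point on the path: the blind forecast that the transition state would be early holds: the saddle point is early. Along the path the bonds change in one stage, and at the transition state, C3-C8 is further along than C6-C2.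

Now the energies. What follows is electronic energy at ωB97M-V/def2-TZVP on geometries from B3LYP-D3(BJ)/def2-SVP in the gas phase, with each barrier counted from the separated molecules, wherever nothing else is named. The isolated partners come with these frontier orbitals. Partner A has the HOMO of partner A at -5.8 eV at B3LYP-D3(BJ)/def2-SVP and the LUMO of partner A at -0.5 eV at B3LYP-D3(BJ)/def2-SVP. Partner B has the HOMO of partner B at -6.8 eV at B3LYP-D3(BJ)/def2-SVP and the LUMO of partner B at -0.9 eV at B3LYP-D3(BJ)/def2-SVP. Across the two partners, the gap from the HOMO of partner B to the LUMO of partner A at B3LYP-D3(BJ)/def2-SVP, 6.3 eV, is larger than the gap from the HOMO of partner A to the LUMO of partner B at B3LYP-D3(BJ)/def2-SVP, 4.9 eV.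

Over the whole step the calculation arrives at a reaction energy of -60.3 kcal/mol in electronic energy between the separate, relaxed molecules of the two sides at ωB97M-V/def2-TZVP//B3LYP-D3(BJ)/def2-SVP in the gas phase. Splitting the climb into distortion and interaction: the 15.6 kcal/mol of electronic energy to distort partner A, the 11.2 kcal/mol of electronic energy to distort partner B and the electronic interaction energy of -17.7 kcal/mol between them add up to the barrier of 9.1 kcal/mol in electronic energy above the separated molecules at B3LYP-D3(BJ)/def2-SVP in the gas phase. The height this note is after is a barrier that comes to 16.6 kcal/mol in electronic energy above the separated molecules at ωB97M-V/def2-TZVP//B3LYP-D3(BJ)/def2-SVP in the gas phase. The blind forecast of 17.0 kcal/mol for the barrier in electronic energy above the separated molecules at ωB97M-V/def2-TZVP//B3LYP-D3(BJ)/def2-SVP in the gas phase proved 0.4 kcal/mol too high, which counts as a hit.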